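Which bonds have to be made and broken? The labels in `CC[C:9](/[CH:1]=[N:4]/c1cccc(F)c1)=[N+:6]=[N-:7]>>CC[c:9]1[cH:1][n:4](-c2cccc(F)c2)[n:7][n:6]1` tell. N4-N7 is the new bond, and it joins the imine nitrogen N4, which carries the aryl ring with its fluorine, to the end nitrogen of the diazo group, N7. No bond breaks in the drawing. N4-C1 and C9-N6 drop to single bonds, and C1-C9 rises to a double bond. The atoms C1, N4, N7, N6 and C9 make up the new ring of five atoms, and the ethyl group stays on C9.

The step drawn here, read from left to right, is a ring closure of an alpha-diazoimine to a 1,2,3-triazole.

What remains open is a number. How high is the barrier of this step, and which barrier is meant when one saddle point can be quoted in several kinds of energy? What follows is electronic energy at ωB97M-V/def2-TZVP on geometries from B3LYP-D3(BJ)/def2-SVP in the gas phase, with each barrier counted from the minimum at the reactant end of the path, wherever nothing else is named. For the closure of N4-N7, the calculation arrives at a barrier that comes to 9.2 kcal/mol in electronic energy above the minimum at the reactant end of the path at ωB97M-V/def2-TZVP//B3LYP-D3(BJ)/def2-SVP in the gas phase.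

Does the vibration of the molecule alter that value? Zero-point energy is the vibrational energy that a molecule keeps even at absolute zero. With this term included, the step has a barrier that comes to 8.9 kcal/mol in electronic energy with zero-point energy above the minimum at the reactant end of the path at ωB97M-V/def2-TZVP//B3LYP-D3(BJ)/def2-SVP in the gas phase. At B3LYP-D3(BJ)/def2-SVP in the gas phase, electronic energy with zero-point energy in place of electronic energy moves the barrier, counted from the minimum at the reactant end of the path, by 0.3 kcal/mol: the two values count as about the same.

What does enthalpy make of the same saddle point? The step now has a barrier that comes to 8.4 kcal/mol in enthalpy above the minimum at the reactant end of the path at ωB97M-V/def2-TZVP//B3LYP-D3(BJ)/def2-SVP in the gas phase. At B3LYP-D3(BJ)/def2-SVP in the gas phase, enthalpy in place of electronic energy moves the barrier, counted from the minimum at the reactant end of the path, by 0.8 kcal/mol: the two values count as about the same.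

And free energy, taken in the harmonic treatment? Here the step has a barrier that comes to 9.6 kcal/mol in free energy (harmonic, 1 atm) above the minimum at the reactant end of the path at ωB97M-V/def2-TZVP//B3LYP-D3(BJ)/def2-SVP in the gas phase. At B3LYP-D3(BJ)/def2-SVP in the gas phase, free energy (harmonic, 1 atm) in place of electronic energy moves the barrier, counted from the minimum at the reactant end of the path, by 0.4 kcal/mol: the two values count as about the same. Does the standard state alter this? The other standard state gives a barrier that comes to 9.6 kcal/mol in free energy (harmonic, 1 M) above the minimum at the reactant end of the path at ωB97M-V/def2-TZVP//B3LYP-D3(BJ)/def2-SVP in the gas phase.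

How does a separate treatment of the low modes change the free energy? The step then has a barrier that comes to 9.5 kcal/mol in free energy (low modes after Grimme, 1 atm) above the minimum at the reactant end of the path at ωB97M-V/def2-TZVP//B3LYP-D3(BJ)/def2-SVP in the gas phase. At B3LYP-D3(BJ)/def2-SVP in the gas phase, free energy (low modes after Grimme, 1 atm) in place of electronic energy moves the barrier, counted from the minimum at the reactant end of the path, by 0.3 kcal/mol: the two values count as about the same. With the other standard state, the calculation arrives at a barrier that comes to 9.5 kcal/mol in free energy (low modes after Grimme, 1 M) above the minimum at the reactant end of the path at ωB97M-V/def2-TZVP//B3LYP-D3(BJ)/def2-SVP in the gas phase.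

Where does the step lead, once the ring has closed?

The step has a reaction energy that comes to -20.0 kcal/mol in electronic energy between the minima at the two ends of the path at B3LYP-D3(BJ)/def2-SVP in the gas phase.

It also has a reaction energy that comes to -25.0 kcal/mol in electronic energy between the minima at the two ends of the path at ωB97M-V/def2-TZVP//B3LYP-D3(BJ)/def2-SVP in the gas phase.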